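How high is the barrier of the step `CC(C)/[CH:6]=[S+:9]/[O-:3].C1CC([CH:4]=[CH2:2])C1>>CC(C)[C@H:6]1[S:9][O:3][CH2:2][C@@H:4]1C1CCC1`, and how far does that number differ from one level of theory to another?

Two new bonds have to be made, C6-C4 and O3-C2. C6-S9 drops to a single bond, and C4-C2 drops to a single bond. C6 carries the isopropyl group and is joined to S9, which carries O3. C4 carries the cyclobutyl group, and C2 is the methylene end of the alkene. In the drawn reactant, S9 bears a formal positive charge and O3 a formal negative one; neither charge remains in the product. C6, S9, O3, C2 and C4 make up the five-membered ring of the product. As drawn, from left to right, this step is a 1,3-dipolar cycloaddition of a sulfine (a thiocarbonyl oxide) to an alkene.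

At the saddle point the reacting atoms form a ring of five atoms, and the transition state is exo. The saddle point and the minima on both sides were optimised at B3LYP-D3(BJ)/def2-SVP in gas phase, and every other level here is a single point on those geometries. What height does the saddle point have at each level? What reaction energy goes with each? By how much does each level stand apart from the geometry's own? Unless something else is named, an energy here is an electronic energy at B3LYP-D3(BJ)/def2-SVP in the gas phase, and a barrier is counted from the separated molecules.

Levels with the same functional name stand next to each other, and within each name the basis sets come one after another. The geometry's own level yields a barrier in electronic energy above the separated molecules at B3LYP-D3(BJ)/def2-SVP in the gas phase that comes to 11.1 kcal/mol. The first single point brings a barrier in electronic energy above the separated molecules at B3LYP/6-31G(d)//B3LYP-D3(BJ)/def2-SVP in the gas phase that comes to 21.9 kcal/mol. The second brings a barrier in electronic energy above the separated molecules at B3LYP-D3(BJ)/6-31G(d)//B3LYP-D3(BJ)/def2-SVP in the gas phase that comes to 11.4 kcal/mol. For the third, the calculation has a barrier in electronic energy above the separated molecules at PBE0-D3(BJ)/def2-SVP//B3LYP-D3(BJ)/def2-SVP in the gas phase that comes to 10.8 kcal/mol. The fourth single point delivers a barrier in electronic energy above the separated molecules at ωB97X-D/6-311+G(d,p)//B3LYP-D3(BJ)/def2-SVP in the gas phase that comes to 18.3 kcal/mol. The fifth closes the series with a barrier in electronic energy above the separated molecules at ωB97X-D/def2-TZVP//B3LYP-D3(BJ)/def2-SVP in the gas phase that comes to 24.2 kcal/mol.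

Now the reaction energies, level by level in the same order. The geometry's own level yields a -45.0 kcal/mol reaction energy in electronic energy between the separate, relaxed molecules of the two sides at B3LYP-D3(BJ)/def2-SVP in the gas phase. The first single point brings a -33.9 kcal/mol reaction energy in electronic energy between the separate, relaxed molecules of the two sides at B3LYP/6-31G(d)//B3LYP-D3(BJ)/def2-SVP in the gas phase. The second brings a -43.7 kcal/mol reaction energy in electronic energy between the separate, relaxed molecules of the two sides at B3LYP-D3(BJ)/6-31G(d)//B3LYP-D3(BJ)/def2-SVP in the gas phase. For the third, the calculation has a -52.3 kcal/mol reaction energy in electronic energy between the separate, relaxed molecules of the two sides at PBE0-D3(BJ)/def2-SVP//B3LYP-D3(BJ)/def2-SVP in the gas phase. The fourth single point delivers a -43.8 kcal/mol reaction energy in electronic energy between the separate, relaxed molecules of the two sides at ωB97X-D/6-311+G(d,p)//B3LYP-D3(BJ)/def2-SVP in the gas phase. The fifth closes the series with a -33.3 kcal/mol reaction energy in electronic energy between the separate, relaxed molecules of the two sides at ωB97X-D/def2-TZVP//B3LYP-D3(BJ)/def2-SVP in the gas phase.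

The shifts against the geometry's own level come next, in the same order of levels. Set against B3LYP-D3(BJ)/def2-SVP, B3LYP/6-31G(d)//B3LYP-D3(BJ)/def2-SVP raises the barrier, counted from the separated molecules, by 10.8 kcal/mol, both in electronic energy in the gas phase. Next, set against B3LYP-D3(BJ)/def2-SVP, B3LYP-D3(BJ)/6-31G(d)//B3LYP-D3(BJ)/def2-SVP moves the barrier, counted from the separated molecules, by 0.3 kcal/mol, which counts as about the same, both in electronic energy in the gas phase. For the third single point, set against B3LYP-D3(BJ)/def2-SVP, PBE0-D3(BJ)/def2-SVP//B3LYP-D3(BJ)/def2-SVP moves the barrier, counted from the separated molecules, by 0.3 kcal/mol, which counts as about the same, both in electronic energy in the gas phase. For the fourth, set against B3LYP-D3(BJ)/def2-SVP, ωB97X-D/6-311+G(d,p)//B3LYP-D3(BJ)/def2-SVP raises the barrier, counted from the separated molecules, by 7.2 kcal/mol, both in electronic energy in the gas phase. And for the fifth, set against B3LYP-D3(BJ)/def2-SVP, ωB97X-D/def2-TZVP//B3LYP-D3(BJ)/def2-SVP raises the barrier, counted from the separated molecules, by 13.1 kcal/mol, both in electronic energy in the gas phase.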